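What changes in the step `[H]/N=[C:9]1\NC(=O)[CH:8]=[C:4]1O>>[H]/N=[C:9]1\NC(=O)[CH:8]1/[C-:4]=[O+]/[H]`, and how far is its barrier corrected?

At the saddle point the reacting atoms C4, C8 and C9 form a ring of three atoms. A carbon-carbon bond forms, a carbon-carbon bond breaks, a carbon-oxygen single bond becomes a double bond and a carbon-carbon double bond becomes a single bond: this pattern the step shares with the other members of its class, steps that start from one molecule, all from a public data set, all recomputed at one level. For the class it counts which bonds change and which of them share an atom, nothing else in the molecule; no member has more than 10 non-hydrogen atoms.

The reactant is a neutral molecule built on a ring of five atoms. The ring runs from C9 through a nitrogen that carries one hydrogen, then a carbonyl carbon, then C8 and C4, and C4 is bonded back to C9. C9 bears an exocyclic double bond to a second nitrogen, which also carries one hydrogen. C8 bears one hydrogen. C4 bears a hydroxyl group and stands in a double bond to C8.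

C8-C9 forms and closes a ring of four atoms: C9, the ring nitrogen, the carbonyl carbon and C8. C4-C9 breaks, and C8 stands on C9 in the place of C4. C4-C8 drops to a single bond, and C4 stands outside the new ring as a substituent on C8, which still bears its hydrogen. C4 now bears C8 and its oxygen alone, drawn with a formal negative charge on C4 and a formal positive charge on the oxygen, which carries the hydrogen of the former hydroxyl group.

The two barriers are taken from the minimum at the reactant end of the path; one level serves throughout, B3LYP-D3(BJ)/def2-SVP, for geometries and harmonic frequencies too; free energies are for an ideal gas at 1 atm, 298.15 K; in this class one molecule passes through the saddle point. To reach a free energy of activation the electronic barrier is corrected for zero-point energy, for thermal enthalpy and, through minus the temperature times its change, for entropy. In electronic energy the barrier is 93.0 kcal/mol, in free energy 90.2 kcal/mol: this step's correction comes to -2.8 kcal/mol. -0.2 kcal/mol is the entropy term by itself: translation and nearly all rotation of the single molecule carry through to the saddle point unchanged. -1.3 kcal/mol is the median correction over 65 of the class's steps, and -2.2 kcal/mol to -0.6 kcal/mol holds four in five of them; the step told here lies under that range. For a further step of the class: its electronic barrier less 1.3 kcal/mol, margin 0.9 kcal/mol: enough in at least four of five counted steps. Here: 93.0 kcal/mol less 1.3 kcal/mol leaves 91.7 kcal/mol, against 90.2 kcal/mol computed: 1.5 kcal/mol apart, outside the margin.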